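`COC(OC)[C@@H:7]([O:8][CH:3]=[CH2:9])[CH:6]=[CH2:4]`

I start with the ring of atoms in which the bonds change. I walk it round: C3, O8, C7, C6, C4, C9, and back to C3. At the saddle point these reacting atoms form a ring of six atoms, and its shape is a boat.

The reactant is `COC(OC)[C@@H:7]([O:8][CH:3]=[CH2:9])[CH:6]=[CH2:4]`. I read off what is joined to what. O8 links C3 and C7. C3 carries a double bond to the methylene end C9. C7 carries the dimethoxymethyl group and the vinyl group made of C6 and C4. The two methylene ends, C9 and C4, are not bonded to each other.

The product is `COC(OC)/[CH:7]=[CH:6]\[CH2:4][CH2:9][CH:3]=[O:8]`. Now I go through the bonds one by one. C9-C4 forms. O8-C7 breaks. C3-O8 rises to a double bond, and that gives the aldehyde. C7-C6 rises to a double bond. C9-C3 drops to a single bond. C6-C4 drops to a single bond. One bond forms, one bond breaks, and four bonds change their order. I commit to that as the whole step.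

The saddle point and the minima on both sides were optimised at B3LYP-D3(BJ)/def2-SVP. Every other level is a single point on those structures.

What is open? How high is the barrier at the geometry's own level? What do the other levels say for this same saddle point? By how much does each differ from the geometry's own level, and in which direction?

I need a convention for the energies: what follows is electronic energy at B3LYP-D3(BJ)/def2-SVP in the gas phase wherever nothing else is named, with each barrier counted from the reactant at its lowest located minimum.

I take the levels by name, one after another. The climb at the geometry's own level comes out as a barrier of 31.6 kcal/mol in electronic energy above the reactant at its lowest located minimum at B3LYP-D3(BJ)/def2-SVP in the gas phase. The next level on my list yields a barrier of 31.6 kcal/mol in electronic energy above the reactant at its lowest located minimum at B3LYP/6-31G(d)//B3LYP-D3(BJ)/def2-SVP in the gas phase. Then I find a barrier of 29.6 kcal/mol in electronic energy above the reactant at its lowest located minimum at B3LYP-D3(BJ)/def2-TZVP//B3LYP-D3(BJ)/def2-SVP in the gas phase. After that comes a barrier of 33.3 kcal/mol in electronic energy above the reactant at its lowest located minimum at PBE0-D3(BJ)/def2-TZVP//B3LYP-D3(BJ)/def2-SVP in the gas phase. The remaining level has a barrier of 37.8 kcal/mol in electronic energy above the reactant at its lowest located minimum at ωB97M-V/def2-TZVP//B3LYP-D3(BJ)/def2-SVP in the gas phase.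

Now the reaction energies, in the same order. The calculation gives a -16.7 kcal/mol reaction energy in electronic energy between the separate, relaxed molecules of the two sides at B3LYP-D3(BJ)/def2-SVP in the gas phase. Next stands a -17.8 kcal/mol reaction energy in electronic energy between the separate, relaxed molecules of the two sides at B3LYP/6-31G(d)//B3LYP-D3(BJ)/def2-SVP in the gas phase. Then I have a -16.3 kcal/mol reaction energy in electronic energy between the separate, relaxed molecules of the two sides at B3LYP-D3(BJ)/def2-TZVP//B3LYP-D3(BJ)/def2-SVP in the gas phase. Then comes a -17.2 kcal/mol reaction energy in electronic energy between the separate, relaxed molecules of the two sides at PBE0-D3(BJ)/def2-TZVP//B3LYP-D3(BJ)/def2-SVP in the gas phase. The list closes with a -16.0 kcal/mol reaction energy in electronic energy between the separate, relaxed molecules of the two sides at ωB97M-V/def2-TZVP//B3LYP-D3(BJ)/def2-SVP in the gas phase.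

Now the shifts against the geometry's own level. Going from B3LYP-D3(BJ)/def2-SVP to B3LYP/6-31G(d)//B3LYP-D3(BJ)/def2-SVP, in electronic energy in the gas phase, moves the barrier, counted from the reactant at its lowest located minimum, by 0.0 kcal/mol, which counts as about the same. Going from B3LYP-D3(BJ)/def2-SVP to B3LYP-D3(BJ)/def2-TZVP//B3LYP-D3(BJ)/def2-SVP, in electronic energy in the gas phase, lowers the barrier, counted from the reactant at its lowest located minimum, by 2.0 kcal/mol. Going from B3LYP-D3(BJ)/def2-SVP to PBE0-D3(BJ)/def2-TZVP//B3LYP-D3(BJ)/def2-SVP, in electronic energy in the gas phase, raises the barrier, counted from the reactant at its lowest located minimum, by 1.7 kcal/mol. Going from B3LYP-D3(BJ)/def2-SVP to ωB97M-V/def2-TZVP//B3LYP-D3(BJ)/def2-SVP, in electronic energy in the gas phase, raises the barrier, counted from the reactant at its lowest located minimum, by 6.2 kcal/mol.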